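`O=C(C(F)(F)F)[C@H:9]([C:7]#[CH:3])[O:1][CH:2]=[CH2:4]`

Six atoms make up the ring in which the bonds change: O1, C2, C4, C3, C7 and C9. In the reactant `O=C(C(F)(F)F)[C@H:9]([C:7]#[CH:3])[O:1][CH:2]=[CH2:4]` five of the six links already exist. O1 is bonded to C9 and to C2, C2 carries a double bond to the terminal methylene carbon C4, and C9 carries the alkyne, whose inner carbon C7 is triply bonded to the terminal carbon C3. C9 also bears the trifluoroacetyl group, which lies outside the ring and keeps all of its bonds. The two chain ends are C4 and C3. To reach the product `O=C(C(F)(F)F)[CH:9]=[C:7]=[CH:3][CH2:4][CH:2]=[O:1]`, C4-C3 forms and O1-C9 breaks. Within the same step C2-O1 rises to a double bond, giving the aldehyde, while C4-C2 drops to a single bond. C9-C7 rises to a double bond and C7-C3 drops to a double bond, so the alkyne becomes an allene running over C9, C7 and C3. At the saddle point the reacting atoms form a ring of six atoms, with the trifluoroacetyl carbonyl group s-cis to the forming C9-C7 double bond. How high does this saddle point lie, and from which minimum is the height counted? On the conventions, what follows is electronic energy at ωB97M-V/def2-TZVP on geometries from B3LYP-D3(BJ)/def2-SVP in the gas phase wherever nothing else is named, with each barrier counted from the reactant at its lowest located minimum. For the rearrangement the calculation finds a barrier of 30.0 kcal/mol in electronic energy above the reactant at its lowest located minimum at ωB97M-V/def2-TZVP//B3LYP-D3(BJ)/def2-SVP in the gas phase. A second starting point is the minimum in which the reaction path itself ends on the reactant side. Counted from there, the same saddle point has a barrier of 28.0 kcal/mol in electronic energy above the minimum at the reactant end of the path at ωB97M-V/def2-TZVP//B3LYP-D3(BJ)/def2-SVP in the gas phase. What do other levels give on the same geometries? Side by side, the barrier in electronic energy above the reactant at its lowest located minimum in the gas phase, always with the saddle point and the minima on both sides as optimised at B3LYP-D3(BJ)/def2-SVP, comes to 23.8 kcal/mol at B3LYP-D3(BJ)/def2-SVP, 26.6 kcal/mol at PBE0-D3(BJ)/def2-SVP, 25.0 kcal/mol at PBE0-D3(BJ)/def2-TZVP and 30.0 kcal/mol at ωB97M-V/def2-TZVP. Referred to the level of the geometry, the shifts are as follows: set against B3LYP-D3(BJ)/def2-SVP, PBE0-D3(BJ)/def2-SVP//B3LYP-D3(BJ)/def2-SVP raises the barrier, counted from the reactant at its lowest located minimum, by 2.8 kcal/mol, both in electronic energy in the gas phase. With the other basis, set against B3LYP-D3(BJ)/def2-SVP, PBE0-D3(BJ)/def2-TZVP//B3LYP-D3(BJ)/def2-SVP raises the barrier, counted from the reactant at its lowest located minimum, by 1.3 kcal/mol, both in electronic energy in the gas phase.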